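`C(C(C)C)[C:1]1N([C@@H](c2nccs2)[C@@H](C(=O)N)C1)C(=O)c1cc(Cl)c(C(C)(C)C)cc1.N#C[CH:6]=[CH2:4]`

What does it cost to bond C1 to C4, and how close are those two carbons at the saddle point?

The step as drawn: `C(C(C)C)[C:1]1N([C@@H](c2nccs2)[C@@H](C(=O)N)C1)C(=O)c1cc(Cl)c(C(C)(C)C)cc1.N#C[CH:6]=[CH2:4]>>[CH:6](C#N)[CH2:4][C@:1]1(N([C@H]([C@@H](C(=O)N)C1)c1nccs1)C(=O)c1cc(Cl)c(cc1)C(C)(C)C)CC(C)C`

The change drawn is an addition of a carbon radical to an alkene that bears an acceptor group.

Reading the left side first. The substrate has a five-membered ring with one nitrogen in it. C1 is a ring atom and the radical centre as drawn. Its three neighbours are the ring nitrogen, a ring methylene and an isobutyl group. That nitrogen carries a benzoyl group with tert-butyl and chloro substituents on its ring. The remaining two ring carbons bear a primary amide and a thiazole ring. In the acrylonitrile, C4 is the bare methylene end of the alkene, and C6 carries the cyano group.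

Bond changes: C1-C4 forms, and C4-C6 drops to a single bond. No bond breaks as drawn. On the right, the radical centre is C6, next to the cyano group.

Open questions: how long is C1-C4 in the transition structure? How much has C4-C6 stretched there?

For comparison, the alkene bond in the reactants comes out as C4-C6 at 1.33 Å at the start of the path. The transition state has C1-C4 measuring 2.22 Å at the saddle, beside a C4-C6 distance of 1.36 Å in the transition state. On the product side, the structure has a C1-C4 length of 1.55 Å at the product end of the path, beside C4-C6 at 1.49 Å at the end of the path.

Now the cost. For the energies, the measure is gas-phase free energy (1 atm, 298 K, Grimme's treatment of low modes), from the partners' complex. The neural network potential OrbMol v2 yielded both energies and geometries. Adding the radical to the alkene comes with a 7.0 kcal/mol barrier. One arrangement and conformer of the partners was followed, and a lower one is not ruled out.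

And the balance of the whole step? Here the computation finds a -16.6 kcal/mol reaction energy, from start to end of the path. The potential was built to copy ωB97M-V with def2-TZVPD.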